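`CC(=O)[N-:9][N+:6](C)=[CH2:2].C1CC1[CH:8]=[CH2:4]`

What does exchanging the cyclopropyl group on C8 for a methoxymethyl group do to the barrier of the cycloaddition of `[CH2:2]=[N+:6](C)[N-:9]C(C)=O` to an alkene?

As drawn, `[CH2:2]=[N+:6](C)[N-:9]C(C)=O` has a methylene end C2 double-bonded to the positively charged N6, which also bears a methyl group, and N6 is joined to the negatively charged N9, which bears the acetyl group. The alkenes `[CH2:4]=[CH:8]C1CC1` and `[CH2:4]=[CH:8]COC` each have a methylene end C4 and a substituted carbon C8. In the step, C2-C8 and N9-C4 form, while C2-N6 and C8-C4 drop to a single bond. The transition state has the endo shape in both reactions. The products `CC(=O)N1C[C@H](C2CC2)CN1C` and `COC[C@@H]1CN(C)N(C(C)=O)C1` each hold a five-membered ring.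

The one change stands on C8, an atom that gains a new bond in the step. In the cyclopropyl member a ring carbon is bonded straight to C8; in the methoxymethyl member a methylene carbon is bonded to C8, and that carbon bears the oxygen.

The forecaster reasoned that C8 would take on a share of radical and positive character at the transition state. The forecaster expected the bent bonds of the cyclopropyl ring to overlap with the emerging p orbital on C8 and stabilize that character. It also expected the ring to raise the filled frontier orbital of the alkene. The oxygen of the methoxymethyl group was thought to be unable to conjugate with C8. The forecaster assumed that this group would be mildly electron withdrawing through its saturated spacer. The forecaster concluded that the cyclopropyl member would have the lower barrier by a clear gap.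

Unless something else is named, an energy here is an electronic energy at ωB97M-V/def2-TZVP on geometries from B3LYP-D3(BJ)/def2-SVP in the gas phase, and a barrier is counted from the separated molecules. On the order of the two barriers, the blind forecast that the cyclopropyl member would have the lower barrier does not hold: the barrier in electronic energy above the separated molecules at ωB97M-V/def2-TZVP//B3LYP-D3(BJ)/def2-SVP in the gas phase for the methoxymethyl member, 11.1 kcal/mol, is lower than that for the cyclopropyl member, 13.6 kcal/mol. The blind forecast of 2.0 kcal/mol for the gap by which the cyclopropyl member would lie below the other, both barriers taken in electronic energy above the separated molecules at ωB97M-V/def2-TZVP//B3LYP-D3(BJ)/def2-SVP in the gas phase, came out 4.5 kcal/mol too large. From the cyclopropyl member to the methoxymethyl member, the barrier in electronic energy above the separated molecules at ωB97M-V/def2-TZVP//B3LYP-D3(BJ)/def2-SVP in the gas phase of the methoxymethyl member lies 2.5 kcal/mol below that of the cyclopropyl member.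

By bond order is meant the Wiberg bond order in the IAO basis, by charge the IAO charge, at B3LYP-D3(BJ)/def2-SVP. At the transition states the bonds to ask about are C2-C8, at the atom that carries the group, and then N9-C4, at the methylene end of the alkene. The two members are about the same in the C2-C8 distance, the N9-C4 distance, the charge on C2, the charge on N9 and the charge on C4, all at the transition state. The transition state is early in both members. On C8, the atom that carries the group, the charge on C8 at the transition state of the cyclopropyl member, -0.17 e, is more positive than that at the transition state of the methoxymethyl member, -0.20 e.

At the end of the step, the reaction energy in electronic energy between the separate, relaxed molecules of the two sides at ωB97M-V/def2-TZVP//B3LYP-D3(BJ)/def2-SVP in the gas phase for the cyclopropyl member, -48.6 kcal/mol, is higher than that for the methoxymethyl member, -50.5 kcal/mol. For the level of the geometries, the barrier in electronic energy above the separated molecules at B3LYP-D3(BJ)/def2-SVP in the gas phase for the cyclopropyl member, 8.0 kcal/mol, is higher than that for the methoxymethyl member, 5.2 kcal/mol.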